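What sits at the reacting atoms? The reactant `O=[S:1]1(=O)[CH2:4][CH:8]=[C:6](c2cccnc2)[CH2:7]1` is a five-membered ring. S1 carries two oxygens and is bonded to two methylene carbons, C4 and C7. C4 is joined to C8 and C7 to C6, and C8 and C6 share the ring double bond. C6 also bears the pyridyl ring, while C8 holds one hydrogen. What must change? C4-S1 and C7-S1 break, C4-C8 and C6-C7 rise to double bonds, and C8-C6 drops to a single bond. Sulfur dioxide, `O=S=O`, leaves and the diene `C=CC(=C)c1cccnc1` remains.

From these structures the forecaster reasoned that the two carbon-sulfur bonds would break in concert through a single transition state. The forecaster expected the pyridyl ring to lower the barrier slightly by conjugating with the forming diene. The forecaster judged that heating in a high-boiling solvent would carry the reaction over its barrier. The forecaster argued that two carbon-sulfur sigma bonds would be traded for one further carbon-carbon pi bond plus conjugation. The forecaster concluded that the reaction would be slightly uphill in bare electronic energy.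

Before any number can mean anything, its terms have to be known. Unless something else is named, an energy here is an electronic energy at ωB97M-V/def2-TZVP on geometries from B3LYP-D3(BJ)/def2-SVP in the gas phase, and a barrier is counted from the reactant at its lowest located minimum. How high is the saddle point, then? The calculation finds a 33.7 kcal/mol barrier in electronic energy above the reactant at its lowest located minimum at ωB97M-V/def2-TZVP//B3LYP-D3(BJ)/def2-SVP in the gas phase. The blind forecast of 33.0 kcal/mol for the barrier in electronic energy above the reactant at its lowest located minimum at ωB97M-V/def2-TZVP//B3LYP-D3(BJ)/def2-SVP in the gas phase lies 0.7 kcal/mol under the calculated value and counts as a hit.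

What do the vibrations contribute? The first entry is a 31.8 kcal/mol barrier in electronic energy with zero-point energy above the reactant at its lowest located minimum at ωB97M-V/def2-TZVP//B3LYP-D3(BJ)/def2-SVP in the gas phase. Next stands a 32.1 kcal/mol barrier in enthalpy above the reactant at its lowest located minimum at ωB97M-V/def2-TZVP//B3LYP-D3(BJ)/def2-SVP in the gas phase. Then comes a 31.6 kcal/mol barrier in free energy (harmonic, 1 atm) above the reactant at its lowest located minimum at ωB97M-V/def2-TZVP//B3LYP-D3(BJ)/def2-SVP in the gas phase. Put as a shift, going from electronic energy to free energy (harmonic, 1 atm) at B3LYP-D3(BJ)/def2-SVP in the gas phase lowers the barrier, counted from the reactant at its lowest located minimum, by 2.1 kcal/mol. Does the standard state matter? Changing it gives a 31.6 kcal/mol barrier in free energy (harmonic, 1 M) above the reactant at its lowest located minimum at ωB97M-V/def2-TZVP//B3LYP-D3(BJ)/def2-SVP in the gas phase.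

The soft vibrations deserve a second look. The treatment of low modes after Grimme gives each vibration an entropy between that of a harmonic oscillator and that of a free rotor, closer to the rotor the softer the vibration, while zero-point energy and enthalpy stay harmonic. With that treatment the saddle point stands at a 31.5 kcal/mol barrier in free energy (low modes after Grimme, 1 atm) above the reactant at its lowest located minimum at ωB97M-V/def2-TZVP//B3LYP-D3(BJ)/def2-SVP in the gas phase. Its counterpart for the other standard state is a 31.5 kcal/mol barrier in free energy (low modes after Grimme, 1 M) above the reactant at its lowest located minimum at ωB97M-V/def2-TZVP//B3LYP-D3(BJ)/def2-SVP in the gas phase.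

From where is the climb counted? The path has a minimum of its own at its reactant end, and from there the calculation has a 33.5 kcal/mol barrier in electronic energy above the minimum at the reactant end of the path at ωB97M-V/def2-TZVP//B3LYP-D3(BJ)/def2-SVP in the gas phase.

What remains to be known is the balance of the two ends. The step as a whole carries an 18.1 kcal/mol reaction energy in electronic energy between the separate, relaxed molecules of the two sides at ωB97M-V/def2-TZVP//B3LYP-D3(BJ)/def2-SVP in the gas phase. The blind forecast of 4.0 kcal/mol for the reaction energy in electronic energy between the separate, relaxed molecules of the two sides at ωB97M-V/def2-TZVP//B3LYP-D3(BJ)/def2-SVP in the gas phase lies 14.1 kcal/mol under the calculated value.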